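Student: How much does the barrier of this step depend on the level of theory?

Tutor: Two new bonds have to be made in `CO/[CH:5]=[CH:1]/[CH:9]=[CH:8]/C.NC(=O)[CH:4]=[CH2:3]>>CO[C@H:5]1[CH:1]=[CH:9][C@@H:8](C)[C@H:4](C(N)=O)[CH2:3]1`, and they are C8-C4 and C5-C3. C8 is the end of the diene that carries the methyl group, and C5 is the end that carries the methoxy group. On the other partner, C4 bears the carbamoyl group and C3 is the methylene end. C4-C3 drops to a single bond. C8-C9 drops to a single bond, and so does C1-C5. C9-C1 rises to a double bond. The product is a ring of six carbon atoms, with the methoxy group on C5, the methyl group on C8 and the carbamoyl group on C4.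

The step drawn here, read from left to right, is a Diels-Alder reaction.

At the saddle point of this step, the reacting atoms form a ring of six atoms, and the arrangement is exo, with the carbamoyl group as the reference group. That saddle point and the minima on both sides were optimised at B3LYP-D3(BJ)/def2-SVP. Every other level here is a single point on those geometries. Which way does the barrier shift at each of them, and by how much? What height does each level give?

One convention comes before any energy: the setting, unless another is named: electronic energy, B3LYP-D3(BJ)/def2-SVP, the gas phase, with a barrier measured from the separated molecules.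

Let us take the shifts one level at a time. To begin, with B3LYP-D3(BJ)/def2-SVP as the reference, M06-2X/6-311+G(d,p)//B3LYP-D3(BJ)/def2-SVP gives a barrier, counted from the separated molecules, that is 4.0 kcal/mol higher, in electronic energy in the gas phase. Next in line, with B3LYP-D3(BJ)/def2-SVP as the reference, ωB97X-D/6-311+G(d,p)//B3LYP-D3(BJ)/def2-SVP gives a barrier, counted from the separated molecules, that is 6.2 kcal/mol higher, in electronic energy in the gas phase. Then comes the same functional name with another basis set: with B3LYP-D3(BJ)/def2-SVP as the reference, ωB97X-D/def2-TZVP//B3LYP-D3(BJ)/def2-SVP gives a barrier, counted from the separated molecules, that is 7.8 kcal/mol higher, in electronic energy in the gas phase. Finally, with B3LYP-D3(BJ)/def2-SVP as the reference, ωB97M-V/def2-TZVP//B3LYP-D3(BJ)/def2-SVP gives a barrier, counted from the separated molecules, that is 6.6 kcal/mol higher, in electronic energy in the gas phase.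

Now for the heights themselves, in the same order, opening with the reference. The saddle point of the optimisation stands at a 10.9 kcal/mol barrier at B3LYP-D3(BJ)/def2-SVP in the gas phase, in electronic energy, above the separated molecules. The single points start with a 14.9 kcal/mol barrier at M06-2X/6-311+G(d,p)//B3LYP-D3(BJ)/def2-SVP in the gas phase, in electronic energy, above the separated molecules. The next entry is a 17.1 kcal/mol barrier at ωB97X-D/6-311+G(d,p)//B3LYP-D3(BJ)/def2-SVP in the gas phase, in electronic energy, above the separated molecules. After it stands an 18.7 kcal/mol barrier at ωB97X-D/def2-TZVP//B3LYP-D3(BJ)/def2-SVP in the gas phase, in electronic energy, above the separated molecules. The series closes with a 17.5 kcal/mol barrier at ωB97M-V/def2-TZVP//B3LYP-D3(BJ)/def2-SVP in the gas phase, in electronic energy, above the separated molecules.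

What about the far end of the path, where the ring of the product is closed? We keep the same order of levels here too. The reference comes out with a -39.4 kcal/mol reaction energy at B3LYP-D3(BJ)/def2-SVP in the gas phase, in electronic energy, between the separate, relaxed molecules of the two sides. The single points open with a -42.5 kcal/mol reaction energy at M06-2X/6-311+G(d,p)//B3LYP-D3(BJ)/def2-SVP in the gas phase, in electronic energy, between the separate, relaxed molecules of the two sides. Next stands a -43.1 kcal/mol reaction energy at ωB97X-D/6-311+G(d,p)//B3LYP-D3(BJ)/def2-SVP in the gas phase, in electronic energy, between the separate, relaxed molecules of the two sides. Then we have a -40.7 kcal/mol reaction energy at ωB97X-D/def2-TZVP//B3LYP-D3(BJ)/def2-SVP in the gas phase, in electronic energy, between the separate, relaxed molecules of the two sides. The last entry is a -42.6 kcal/mol reaction energy at ωB97M-V/def2-TZVP//B3LYP-D3(BJ)/def2-SVP in the gas phase, in electronic energy, between the separate, relaxed molecules of the two sides.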